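`CNC(=O)[C@@:4]12[C@@H](C(N)=O)C[C@@H:2]([N:7]=[N:3]1)[N:6]=[N:5]2`

C4 carries the methylamide group and three ring bonds: to N3, to N5 and to a neighbouring carbon that bears the primary amide group. C2 carries one hydrogen and stands next to the ring methylene. Two nitrogen-nitrogen double bonds, N5-N6 and N7-N3, bridge C4 and C2. What does the drawing ask of these atoms? The step as drawn runs `CNC(=O)[C@@:4]12[C@@H](C(N)=O)C[C@@H:2]([N:7]=[N:3]1)[N:6]=[N:5]2>>CNC(=O)[C:4]1=[N:3][N:7]=[CH:2]C[C@@H]1C(N)=O.[N:6]#[N:5]`. The step drawn here, read from left to right, is a retro-Diels-Alder loss of dinitrogen from the bridged adduct of an azine and an alkene or allene. C4-N5 and N6-C2 break, so N5 and N6 leave as dinitrogen. C4-N3 and C2-N7 each rise to a double bond, N5-N6 rises to a triple bond, and N7-N3 drops to a single bond.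

What could be argued before any calculation? The forecaster reasoned that a compact bicyclic reactant would give way to strongly bonded dinitrogen and a conjugated six-membered azine, and that the step would run steeply downhill. For an s-trans path the forecaster mistakenly reasoned that the departing dinitrogen could not reach both C4 and C2 at once, when in fact it already bridges them, and s-trans tells only how a carbonyl group is turned against the reacting double bond beside it. On that premise the forecaster expected C4-N5 to break well ahead of N6-C2. Such a lopsided path should give up much of the concerted stabilisation, and the amide groups should offer only weak help. The forecaster concluded that the climb would stand above that of a typical concerted nitrogen loss.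

How high is the saddle point, then, and measured how? Unless something else is named, barriers are counted from the reactant at its lowest located minimum and given in electronic energy, in the gas phase, at ωB97M-V/def2-TZVP//B3LYP-D3(BJ)/def2-SVP. The calculation arrives at an 8.9 kcal/mol barrier at ωB97M-V/def2-TZVP//B3LYP-D3(BJ)/def2-SVP in the gas phase, in electronic energy, above the reactant at its lowest located minimum. The blind forecast of 32.0 kcal/mol for the barrier in electronic energy above the reactant at its lowest located minimum at ωB97M-V/def2-TZVP//B3LYP-D3(BJ)/def2-SVP in the gas phase proved 23.1 kcal/mol too high.

Can a bare electronic energy stand for the whole climb? The vibrations have to be asked next. Zero-point energy brings a 7.3 kcal/mol barrier at ωB97M-V/def2-TZVP//B3LYP-D3(BJ)/def2-SVP in the gas phase, in electronic energy with zero-point energy, above the reactant at its lowest located minimum. Enthalpy comes with a 7.5 kcal/mol barrier at ωB97M-V/def2-TZVP//B3LYP-D3(BJ)/def2-SVP in the gas phase, in enthalpy, above the reactant at its lowest located minimum. Free energy gives a 7.2 kcal/mol barrier at ωB97M-V/def2-TZVP//B3LYP-D3(BJ)/def2-SVP in the gas phase, in free energy (harmonic, 1 atm), above the reactant at its lowest located minimum.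

What of the soft vibrations? The treatment of low modes after Grimme gives each vibration an entropy between that of a harmonic oscillator and that of a free rotor, the closer to the rotor the softer the vibration, while zero-point energy and enthalpy stay harmonic. This treatment yields a 7.2 kcal/mol barrier at ωB97M-V/def2-TZVP//B3LYP-D3(BJ)/def2-SVP in the gas phase, in free energy (low modes after Grimme, 1 atm), above the reactant at its lowest located minimum. And the other standard state? The harmonic treatment shows a 7.2 kcal/mol barrier at ωB97M-V/def2-TZVP//B3LYP-D3(BJ)/def2-SVP in the gas phase, in free energy (harmonic, 1 M), above the reactant at its lowest located minimum, and the low-mode treatment shows a 7.2 kcal/mol barrier at ωB97M-V/def2-TZVP//B3LYP-D3(BJ)/def2-SVP in the gas phase, in free energy (low modes after Grimme, 1 M), above the reactant at its lowest located minimum.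

Where does the step lead? The path ends with a -43.0 kcal/mol reaction energy at ωB97M-V/def2-TZVP//B3LYP-D3(BJ)/def2-SVP in the gas phase, in electronic energy, between the minima at the two ends of the path. The geometry method has a -41.2 kcal/mol reaction energy at B3LYP-D3(BJ)/def2-SVP in the gas phase, in electronic energy, between the minima at the two ends of the path. The calculation also yields a -41.1 kcal/mol reaction energy at ωB97M-V/def2-TZVP//B3LYP-D3(BJ)/def2-SVP in the gas phase, in electronic energy, between the separate, relaxed molecules of the two sides. The blind forecast of -50.0 kcal/mol for the reaction energy in electronic energy between the separate, relaxed molecules of the two sides at ωB97M-V/def2-TZVP//B3LYP-D3(BJ)/def2-SVP in the gas phase proved 8.9 kcal/mol too low.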